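B: How high is the barrier that this aryl radical has to climb?

A: Take the step as drawn: `C(Oc1c(ccc(/C=C2/c3cc(c(cc3C(=O)O2)OC)OC)[c:3]1)N1CCCCC1)[CH:9]=[CH2:5]>>c1([c:3]2[CH2:5][CH:9]COc2c(N2CCCCC2)cc1)/C=C1/c2c(cc(c(OC)c2)OC)C(O1)=O`. The drawing shows an attack of an aryl radical on an allyl group that closes a six-membered ring.

B: Where does the radical sit, and what surrounds it?

A: It sits on C3, a ring carbon of the arene that bears no hydrogen. One neighbour of C3 carries the ether oxygen of the allyl group. The other neighbour carries the exocyclic alkene attached to the lactone ring. A piperidine ring stands on the arene carbon next to the oxygen-bearing one.

B: The alkene offers two carbons. Which one bonds to C3?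

A: C5, the terminal methylene carbon. C9, the inner carbon, bears one hydrogen and is joined to the methylene group on oxygen. C5-C3 forms, and C5-C9 falls to a single bond. In the product, C9 carries the radical. The new ring runs from C3 through its oxygen-bearing neighbour, the ether oxygen, the methylene group, C9 and C5, and closes back on C3.

B: What does the alkene look like in the reactant, and how far apart are the two carbons at the saddle point?

A: The allyl group has C5-C9 measuring 1.32 Å at the reactant end. The computation returns C5-C3 at 2.28 Å in the transition structure, next to a C5-C9 distance of 1.35 Å in the transition state.

B: And in the product?

A: The optimised structure has C5-C3 measuring 1.51 Å at the path's product end, next to a C5-C9 distance of 1.49 Å at the product end.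

B: Now the energies.

A: Numbers mean gas-phase electronic energy, counted from the minimum at the start of the path. The source of the coordinates and energies is OrbMol v2, a neural network potential.

B: So how high is the climb?

A: This step has a barrier of 9.4 kcal/mol. The path was followed from one initial conformer.

B: And the energy of the whole step?

A: The ring closure has a -33.2 kcal/mol reaction energy, from one end of the path to the other. The potential approximates ωB97M-V with def2-TZVPD.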